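`C1COC([c:2]2[cH:9][cH:13][cH:3][c:1]([O:11][CH2:4][CH:10]=[CH2:6])[cH:7]2)O1`

Bonds to make and break: C3-C6 forms and O11-C4 breaks, in `C1COC([c:2]2[cH:9][cH:13][cH:3][c:1]([O:11][CH2:4][CH:10]=[CH2:6])[cH:7]2)O1>>C1COC([C:2]2=[CH:7][C:1](=[O:11])[C@H:3]([CH2:6][CH:10]=[CH2:4])[CH:13]=[CH:9]2)O1`.

As drawn, from left to right, this step is a Claisen-type [3,3]-sigmatropic rearrangement of an allyl vinyl or allyl aryl ether, sulfide or amine.

Reading the drawing: O11 is bonded to ring carbon C1, and the allyl chain runs C4, C10, C6. C3 is one ring neighbour of C1. C7, the other ring neighbour, takes no new bond. C2 carries a five-membered ring with two oxygens, and that ring stays as drawn on both sides. In the product C1-O11 rises to a double bond, C4-C10 rises to a double bond, and C10-C6 drops to a single bond. Around the six-membered carbon ring, C3-C1 and C3-C13 drop to single bonds, C13-C9 rises to a double bond, C9-C2 drops to a single bond, C2-C7 rises to a double bond, and C7-C1 drops to a single bond. C3 keeps its hydrogen and now holds the allyl chain through C6.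

What is open: how high is the saddle point, what happens to that number from one kind of energy to the next, and from which point is it counted?

Convention for these notes: unless something else is named, barriers are counted from the reactant at its lowest located minimum and given in electronic energy, in the gas phase, at ωB97M-V/def2-TZVP//B3LYP-D3(BJ)/def2-SVP. On that footing the calculation gives a 40.6 kcal/mol barrier in electronic energy above the reactant at its lowest located minimum at ωB97M-V/def2-TZVP//B3LYP-D3(BJ)/def2-SVP in the gas phase.

Now the kinds of energy, one rung at a time. Zero-point energy is the vibrational energy a molecule keeps even in its lowest vibrational state. With that term in, the saddle point carries a 39.0 kcal/mol barrier in electronic energy with zero-point energy above the reactant at its lowest located minimum at ωB97M-V/def2-TZVP//B3LYP-D3(BJ)/def2-SVP in the gas phase. For the same swap, at B3LYP-D3(BJ)/def2-SVP in the gas phase, electronic energy with zero-point energy in place of electronic energy lowers the barrier, counted from the reactant at its lowest located minimum, by 1.6 kcal/mol.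

Enthalpy is the next rung, and here the climb comes out as a 38.7 kcal/mol barrier in enthalpy above the reactant at its lowest located minimum at ωB97M-V/def2-TZVP//B3LYP-D3(BJ)/def2-SVP in the gas phase. At B3LYP-D3(BJ)/def2-SVP in the gas phase, enthalpy in place of electronic energy lowers the barrier, counted from the reactant at its lowest located minimum, by 1.9 kcal/mol.

Free energy comes next, and the harmonic treatment yields a 40.2 kcal/mol barrier in free energy (harmonic, 1 atm) above the reactant at its lowest located minimum at ωB97M-V/def2-TZVP//B3LYP-D3(BJ)/def2-SVP in the gas phase. At B3LYP-D3(BJ)/def2-SVP in the gas phase, free energy (harmonic, 1 atm) in place of electronic energy moves the barrier, counted from the reactant at its lowest located minimum, by 0.4 kcal/mol: the two values count as about the same.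

Treating the low modes after Grimme brings a 39.7 kcal/mol barrier in free energy (low modes after Grimme, 1 atm) above the reactant at its lowest located minimum at ωB97M-V/def2-TZVP//B3LYP-D3(BJ)/def2-SVP in the gas phase. At B3LYP-D3(BJ)/def2-SVP in the gas phase, free energy (low modes after Grimme, 1 atm) in place of electronic energy moves the barrier, counted from the reactant at its lowest located minimum, by 0.9 kcal/mol: the two values count as about the same.

The standard state is the last rung. The harmonic route there comes to a 40.2 kcal/mol barrier in free energy (harmonic, 1 M) above the reactant at its lowest located minimum at ωB97M-V/def2-TZVP//B3LYP-D3(BJ)/def2-SVP in the gas phase. With the Grimme treatment of low modes the figure is a 39.7 kcal/mol barrier in free energy (low modes after Grimme, 1 M) above the reactant at its lowest located minimum at ωB97M-V/def2-TZVP//B3LYP-D3(BJ)/def2-SVP in the gas phase.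

Now the zero. Everything so far starts from the reactant at its lowest located minimum. The minimum at the reactant end of the path is a starting point of its own, and from it the calculation reaches a 40.1 kcal/mol barrier in electronic energy above the minimum at the reactant end of the path at ωB97M-V/def2-TZVP//B3LYP-D3(BJ)/def2-SVP in the gas phase.

Where does the step lead? The step has a reaction energy of 12.2 kcal/mol in electronic energy between the minima at the two ends of the path at B3LYP-D3(BJ)/def2-SVP in the gas phase. The step also has a reaction energy of 10.3 kcal/mol in electronic energy between the minima at the two ends of the path at ωB97M-V/def2-TZVP//B3LYP-D3(BJ)/def2-SVP in the gas phase.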